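`CC(C)(C)[CH:7]=[CH2:8].C[C:3](=[O:5])[O:6][OH:2]>>CC(C)(C)[C@@H:7]1[CH2:8][O:2]1.C[C:3]([OH:5])=[O:6]`

`Fc1ccccc1[CH:7]=[CH2:8].C[C:3](=[O:5])[O:6][OH:2]>>Fc1ccccc1[C@H:7]1[CH2:8][O:2]1.C[C:3]([OH:5])=[O:6]`

The pair shown is made of two reactions of a single class: from left to right as drawn, an epoxidation of an alkene by a peracid (the Prilezhaev reaction) each time.

Both members share the same peracid on the left-hand side, in which C3 carries O5 as its doubly bonded oxygen and O6 as its singly bonded one, with O6 joined to O2 and O2 to H2. Both also share a terminal double bond between C7 and C8 in the alkene. The right-hand side of each member holds an epoxide, a three-membered ring with one oxygen, and acetic acid. Three bonds are new: C8-O2 and C7-O2 close the ring on O2, and H2-O5 forms on the acid. Two are gone: O2-H2 and O2-O6 break. C8-C7 drops to a single bond, C3-O5 drops to a single bond, and O6-C3 rises to a double bond. The one group changed is the substituent on C7, an atom whose bonds change, and it stands there on both sides, in the alkene and in the epoxide. In the tert-butyl member C7 bears a quaternary carbon with three methyl groups; in the 2-fluorophenyl member C7 bears a benzene ring. The fluorine of that ring sits on the ring carbon adjacent to the one joined to C7.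

Right-hand side less left-hand side, taken between the separate, relaxed molecules of the two sides: that is either member's reaction energy; reaction energies are ranked with their signs, the more negative being the lower, and not ranked at 1.0 kcal/mol or less apart; the reaction energies compared are electronic ones, from the single level B3LYP-D3(BJ)/def2-SVP; the structures of reactants and products were optimised once, in the gas phase, and both media use them. Taken in the gas phase, the reaction energy is -49.1 kcal/mol in the tert-butyl member's case and -46.2 kcal/mol in the 2-fluorophenyl member's; the two differ by 2.9 kcal/mol, with the tert-butyl member the lower. The reaction energies in a conductor-like polarizable continuum model of toluene are -50.4 kcal/mol (the tert-butyl member) and -47.2 kcal/mol (the 2-fluorophenyl member): the tert-butyl member is lower in reaction energy by 3.2 kcal/mol. The 2-fluorophenyl member's reaction energy less the tert-butyl member's equals the energy of an exchange on paper, in which the 2-fluorophenyl member's reaction runs forwards and the tert-butyl member's backwards. The step from the gas phase to the conductor-like model of toluene changes the reaction energy of the tert-butyl member by -1.3 kcal/mol and that of the 2-fluorophenyl member by -1.0 kcal/mol: the difference goes from +2.9 kcal/mol to +3.2 kcal/mol, a change of 0.3 kcal/mol. The count for this class covers 570 pairs built from 412 reactions: by size, reaction energies shift by 1.5 kcal/mol in the median and differences change by 0.2 kcal/mol; eight in ten differences change by no more than 0.5 kcal/mol; a lower member can be named in the gas phase in 314 pairs: in the conductor-like model of toluene the same member is lower in 302, the other in none, and the call is too close in 12; that count includes this pair. Looking ahead to the next pair of this class, estimate the difference in the conductor-like model of toluene by the one in the gas phase; eight times out of ten the two lie within 0.5 kcal/mol; in 302 of the 314 ranked pairs the lower member stays the same; one reaction energy alone shifts by 1.5 kcal/mol in the median, at least double the 0.2 kcal/mol of a difference; the 0.5 kcal/mol reflects how the differences scatter, not how accurate the continuum model is. The rule, applied to this pair, misses by 0.3 kcal/mol, within the 0.5 kcal/mol allowed; the ranking is the same both times: the tert-butyl member lies lower in the gas phase and in the conductor-like model of toluene.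

How often such an estimate holds was counted on some computed cases of the class; for further cases it may hold less often.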